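How far along is this step when it reaches its saddle point? Let us put the reaction on the board: `C1COC([C:3]#[N+:2][S-:5])O1.Fc1cccc([CH:6]=[O:8])c1>>Fc1cccc([C@H:6]2[S:5][N:2]=[C:3](C3OCCO3)[O:8]2)c1`. The step drawn here, read from left to right, is a 1,3-dipolar cycloaddition of a nitrile sulfide to a carbonyl group. Partner A is `[S-:5][N+:2]#[C:3]C1OCCO1`, which bears N2, C3 and S5, and partner B is `[O:8]=[CH:6]c1cccc(F)c1`, which bears C6 and O8.

We begin with the drawing. In partner A, C3 is triply bonded to N2, and N2 carries S5, with a formal plus charge on N2 and a formal minus charge on S5. C3 also bears a five-membered ring carbon that stands between two ring oxygens. In partner B, C6 is doubly bonded to O8 and attached to a benzene ring, with the fluorine meta to that attachment.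

Two bonds form: C3-O8 and S5-C6. The product holds a new five-membered ring. O8-C6 drops to a single bond, and C3-N2, triple on the left, is drawn double on the right. How long are the forming bonds at the saddle point? How far has each come? And which partner gives up electrons as they meet?

The calculation locates a saddle point with a single imaginary frequency of 355i cm-1. The optimised structure there has C3-O8 at 1.93 Å and S5-C6 at 2.59 Å at the transition state. For the finished ring we have C3-O8 at 1.37 Å at the product end of the path and S5-C6 at 1.89 Å.

To follow each bond's progress we turn to bond orders, and by bond order is meant the Wiberg bond order in the IAO basis, by charge the IAO charge, at B3LYP-D3(BJ)/def2-SVP. The bond order of C3-O8 at the transition state, 0.34, and that of S5-C6, 0.35, are about the same. C3-O8 has made 32% of its change in bond order at the transition state, and S5-C6 has made 36% of its change in bond order. What about the two multiple bonds? At the saddle point we read C3-N2 with a bond order of 2.21 and O8-C6 with a bond order of 1.48. Now we can place the saddle point on the path: the two forming bonds have made 34% of their change in bond order on average, and this is an early transition state. We can also describe the path as a whole: the path has a single stage.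

What moves in the crossing itself? C3-O8 makes up 78% of the stretching of the two forming bonds in the imaginary mode, and S5-C6 makes up 22% of the stretching of the two forming bonds in the imaginary mode.

Now the electrons. Partner A has given up 0.13 e of charge at the transition state, and partner B has taken up 0.13 e of charge at the transition state. At the sulfur we find -0.10 e on S5 at the reactant end of the path and then 0.01 e on S5 at the transition state. At the carbonyl carbon we find 0.26 e on C6 at the reactant end of the path and then 0.17 e on C6 at the transition state.

How high is this saddle point? Unless the sentence names something else, read every energy as electronic energy at ωB97M-V/def2-TZVP on geometries from B3LYP-D3(BJ)/def2-SVP in the gas phase and every barrier as measured from the complex of the two partners. In the calculation, level after level on the same structures (the saddle point and the minima on both sides, from B3LYP-D3(BJ)/def2-SVP), the barrier in electronic energy above the complex of the two partners in the gas phase reads 10.5 kcal/mol at B3LYP-D3(BJ)/def2-SVP, 11.9 kcal/mol at B3LYP/6-31G(d), 11.3 kcal/mol at B3LYP-D3(BJ)/def2-TZVP, 13.3 kcal/mol at M06-2X/6-311+G(d,p) and 11.7 kcal/mol at ωB97M-V/def2-TZVP.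

What does a surrounding medium do to that climb? At B3LYP-D3(BJ)/def2-SVP, in electronic energy, the SMD (solvation model based on density) continuum model of acetonitrile in place of the gas phase raises the barrier, counted from the separated molecules, by 5.4 kcal/mol. A second medium gives a further case: at B3LYP-D3(BJ)/def2-SVP, in electronic energy, the SMD (solvation model based on density) continuum model of toluene in place of the gas phase raises the barrier, counted from the separated molecules, by 4.0 kcal/mol.

Where does the step end? The path closes with a -30.9 kcal/mol reaction energy between the minima at the two ends of the path, in electronic energy at ωB97M-V/def2-TZVP//B3LYP-D3(BJ)/def2-SVP in the gas phase.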